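`C/[N:8]=[N+:5](\C)[N-:1]c1cc(F)cc(F)c1.[CH:6]#[CH:4]>>C[N:8]1[N:5](C)[N:1](c2cc(F)cc(F)c2)[CH:4]=[CH:6]1`

`C/[N:8]=[N+:5](\C)[N-:1]C(=O)C(F)(F)F.[CH:6]#[CH:4]>>C[N:8]1[N:5](C)[N:1](C(=O)C(F)(F)F)[CH:4]=[CH:6]1`

As drawn, from left to right, either reaction is a 1,3-dipolar cycloaddition of an azimine to an alkyne.

The 3,5-difluorophenyl member and the trifluoroacetyl member share one alkyne, ethyne, with its two carbons C4 and C6, and one azimine skeleton, the chain of three nitrogens N8, N5 and N1. In that chain N8 bears a methyl group and is drawn with a double bond to N5; N5 bears another methyl group and a formal positive charge; N1 is joined to N5 by a single bond and bears a formal negative charge. The two ends of the chain, N8 and N1, are the atoms that bond to the alkyne. Two bonds form, N8-C6 and N1-C4. N8-N5 drops to a single bond, and C6-C4, a triple bond in ethyne, is drawn as a double bond in the product. No bond breaks as drawn. One group is changed, and it stands on N1, an atom that takes a new bond. In the 3,5-difluorophenyl member N1 carries a phenyl ring through a ring carbon, with a fluorine at each of the two meta positions. In the trifluoroacetyl member N1 carries a carbonyl carbon, which in turn bears a trifluoromethyl group. Each product is a neutral five-membered ring of N8, N5, N1, C4 and C6, with the double bond between C4 and C6, methyl groups on N8 and N5, and the changed group still on N1.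

Every barrier below is an electronic energy in the gas phase; a barrier means, for both members, the height above the separated molecules; both levels use one set of geometries, optimised at B3LYP-D3(BJ)/def2-SVP; gaps of 1.0 kcal/mol or less are left uncalled.

At B3LYP-D3(BJ)/def2-SVP the calculation gives 12.5 kcal/mol for the 3,5-difluorophenyl member and 6.5 kcal/mol for the trifluoroacetyl member: the two lie 6.0 kcal/mol apart, and the trifluoroacetyl member has the lower barrier.

At B3LYP-D3(BJ)/def2-TZVP, the 3,5-difluorophenyl member has a barrier of 15.8 kcal/mol and the trifluoroacetyl member one of 11.6 kcal/mol; the trifluoroacetyl member's is the lower by 4.2 kcal/mol.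

Going from B3LYP-D3(BJ)/def2-SVP to B3LYP-D3(BJ)/def2-TZVP, the barrier of the 3,5-difluorophenyl member moves by +3.3 kcal/mol, that of the trifluoroacetyl member by +5.1 kcal/mol; with its sign, as the trifluoroacetyl member's barrier less the 3,5-difluorophenyl member's, the gap reads -6.0 kcal/mol and then -4.2 kcal/mol: a move of 1.8 kcal/mol.

For the 532 pairs counted in this class, which 359 reactions make up, 5.1 kcal/mol is the median size of a barrier's move and 0.6 kcal/mol that of a gap's; eight of ten gaps move by 1.4 kcal/mol or less; the order that is called at B3LYP-D3(BJ)/def2-SVP, in 355 pairs, stands at B3LYP-D3(BJ)/def2-TZVP in 311, is turned round in none and is too close to call in 44; this pair is among those counted.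

If a further pair of this class is in question, the gap at B3LYP-D3(BJ)/def2-TZVP is usually found within 1.4 kcal/mol of the gap at B3LYP-D3(BJ)/def2-SVP; the barriers themselves move at least twice as far: 5.1 kcal/mol in the median against 0.6 kcal/mol; none of these numbers says how accurate either level is.

The gap of this pair moves by 1.8 kcal/mol, which lies beyond the 1.4 kcal/mol that covers eight cases of ten; the pair's order holds: the trifluoroacetyl member has the lower barrier at B3LYP-D3(BJ)/def2-SVP and at B3LYP-D3(BJ)/def2-TZVP.

How often such an estimate holds was counted on some computed cases of the class; for further cases it may hold less often.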